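`C=CC[N:4]=[N+:6]=[N-:9].Fc1cc(F)cc([C:3]#[CH:1])c1`

The ring of five atoms in which the bonds change is made up of N4, N6, N9, C1 and C3, as labelled in `C=CC[N:4]=[N+:6]=[N-:9].Fc1cc(F)cc([C:3]#[CH:1])c1>>C=CC[n:4]1[n:6][n:9][cH:1][c:3]1-c1cc(F)cc(F)c1`. As drawn, from left to right, this step is a 1,3-dipolar cycloaddition of an azide to an alkyne. Partner A is `C=CC[N:4]=[N+:6]=[N-:9]`, which bears N4, N6 and N9, and partner B is `[CH:1]#[C:3]c1cc(F)cc(F)c1`, which bears C1 and C3. Two bonds form, N4-C3 and N9-C1, and they close the ring. N4 carries the allyl group, C3 carries the difluorophenyl ring, and C1 carries a hydrogen. In the product the allyl group and the difluorophenyl ring stand on neighbouring ring atoms. How far has each new bond come at the saddle point, where between reactant and product does that point lie, how high is the barrier, and where does the step end?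

The optimised saddle point has N4-C3 at 2.22 Å and N9-C1 at 2.14 Å at the transition state, and the product has an N4-C3 distance of 1.37 Å at the product end of the path and an N9-C1 distance of 1.36 Å. For the progress of these bonds, charges are IAO charges and bond orders are Wiberg bond orders in the IAO basis, at B3LYP-D3(BJ)/def2-SVP. The two new bonds carry a bond order of 0.25 for N4-C3 at the transition state and a bond order of 0.32 for N9-C1. In the calculation, N4-C3 stands at 20% of its change in bond order, and N9-C1 stands at 24% of its change in bond order. At the transition state, N9-C1 and N4-C3 are about equally far along, with a synchronicity of 0.93 at the transition state. The bonds already present in the two partners carry a bond order of 1.47 for N4-N6 at the transition state, a bond order of 2.11 for N6-N9 and a bond order of 2.49 for C3-C1. The path runs in one stage, and this is an early transition state.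

Now the energies: energies are given in electronic energy at ωB97M-V/def2-TZVP//B3LYP-D3(BJ)/def2-SVP in the gas phase and a barrier is counted from the complex of the two partners, unless something else is named. The calculation gives the step a barrier that comes to 22.7 kcal/mol in electronic energy above the complex of the two partners at ωB97M-V/def2-TZVP//B3LYP-D3(BJ)/def2-SVP in the gas phase. What does it cost to bend each partner into the shape of the saddle point? Here, the electronic distortion energy of partner A at B3LYP-D3(BJ)/def2-SVP in the gas phase, 19.8 kcal/mol, is larger than that of partner B, 8.4 kcal/mol. Once the attraction between the bent partners enters, the 19.8 kcal/mol of electronic energy to distort partner A, the 8.4 kcal/mol of electronic energy to distort partner B and the electronic interaction energy of -15.8 kcal/mol between them add up to the barrier of 12.4 kcal/mol in electronic energy above the separated molecules at B3LYP-D3(BJ)/def2-SVP in the gas phase. Where does the step end? The closed ring comes with a reaction energy of -69.7 kcal/mol in electronic energy between the minima at the two ends of the path at ωB97M-V/def2-TZVP//B3LYP-D3(BJ)/def2-SVP in the gas phase.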